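`C[BH-:7](C)[N+:2](C(F)(F)F)=[CH2:9]`

In the adduct on the left, B7 carries two methyl groups and the hydrogen H7, and it is bonded to N2. N2 carries a trifluoromethyl group and is double-bonded to the methylene end C9. B7 bears a formal negative charge and N2 a formal positive one. The reaction as drawn is `C[BH-:7](C)[N+:2](C(F)(F)F)=[CH2:9]>>C[B:7](C)[N:2](C(F)(F)F)[CH3:9]`.

On the right, the former H7 is bonded to C9, which is now a methyl group on N2, and neither B7 nor N2 bears a formal charge. H7-C9 forms, B7-H7 breaks, and C9-N2 drops to a single bond. As drawn, from left to right, this step is a hydride shift from boron to carbon in the Lewis adduct of a borane and an imine. The step starts from the Lewis adduct of the borane and the imine, and the B-N bond stays; this calculation treats that adduct alone, in the gas phase.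

The saddle point and the minima on both sides were optimised at B3LYP-D3(BJ)/def2-SVP, and every other level here is a single point on those geometries. How high is the barrier for carrying H7 from B7 to C9 at the level of the geometries? Unless something else is named, an energy here is an electronic energy at B3LYP-D3(BJ)/def2-SVP in the gas phase, and a barrier is counted from the reactant at its lowest located minimum. For this step, the calculation gives a barrier of 18.4 kcal/mol in electronic energy above the reactant at its lowest located minimum at B3LYP-D3(BJ)/def2-SVP in the gas phase.

What do the single points give for the same saddle point? Two of them use one functional with two basis sets. The first brings a barrier of 18.1 kcal/mol in electronic energy above the reactant at its lowest located minimum at M06-2X/6-311+G(d,p)//B3LYP-D3(BJ)/def2-SVP in the gas phase. The second brings a barrier of 18.6 kcal/mol in electronic energy above the reactant at its lowest located minimum at M06-2X/def2-TZVP//B3LYP-D3(BJ)/def2-SVP in the gas phase. The next level has a barrier of 18.0 kcal/mol in electronic energy above the reactant at its lowest located minimum at PBE0-D3(BJ)/def2-SVP//B3LYP-D3(BJ)/def2-SVP in the gas phase. The remaining level has a barrier of 18.3 kcal/mol in electronic energy above the reactant at its lowest located minimum at ωB97X-D/def2-TZVP//B3LYP-D3(BJ)/def2-SVP in the gas phase.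

And what does each level give for the whole step, from the adduct to `CB(C)N(C)C(F)(F)F`? The level of the geometries has a -47.6 kcal/mol reaction energy in electronic energy between the separate, relaxed molecules of the two sides at B3LYP-D3(BJ)/def2-SVP in the gas phase. The single points follow in the same order, beginning with a -49.7 kcal/mol reaction energy in electronic energy between the separate, relaxed molecules of the two sides at M06-2X/6-311+G(d,p)//B3LYP-D3(BJ)/def2-SVP in the gas phase. Then comes a -48.6 kcal/mol reaction energy in electronic energy between the separate, relaxed molecules of the two sides at M06-2X/def2-TZVP//B3LYP-D3(BJ)/def2-SVP in the gas phase. The next entry is a -49.3 kcal/mol reaction energy in electronic energy between the separate, relaxed molecules of the two sides at PBE0-D3(BJ)/def2-SVP//B3LYP-D3(BJ)/def2-SVP in the gas phase. The series closes with a -48.6 kcal/mol reaction energy in electronic energy between the separate, relaxed molecules of the two sides at ωB97X-D/def2-TZVP//B3LYP-D3(BJ)/def2-SVP in the gas phase.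

How far does each single point stand from the barrier at the level of the geometries? Taking the levels in the same order, in electronic energy in the gas phase, the change from B3LYP-D3(BJ)/def2-SVP to M06-2X/6-311+G(d,p)//B3LYP-D3(BJ)/def2-SVP moves the barrier, counted from the reactant at its lowest located minimum, by 0.3 kcal/mol, which counts as about the same. With the second basis set, in electronic energy in the gas phase, the change from B3LYP-D3(BJ)/def2-SVP to M06-2X/def2-TZVP//B3LYP-D3(BJ)/def2-SVP moves the barrier, counted from the reactant at its lowest located minimum, by 0.2 kcal/mol, which counts as about the same. For the next level, in electronic energy in the gas phase, the change from B3LYP-D3(BJ)/def2-SVP to PBE0-D3(BJ)/def2-SVP//B3LYP-D3(BJ)/def2-SVP moves the barrier, counted from the reactant at its lowest located minimum, by 0.4 kcal/mol, which counts as about the same. Finally, in electronic energy in the gas phase, the change from B3LYP-D3(BJ)/def2-SVP to ωB97X-D/def2-TZVP//B3LYP-D3(BJ)/def2-SVP moves the barrier, counted from the reactant at its lowest located minimum, by 0.1 kcal/mol, which counts as about the same.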